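`C[C:9]1=[C:8](C)[C@H:1](Cl)[C:2]1=O>>C[C:9](/[C:8](C)=[CH:1]\Cl)=[C:2]=O`

`C[C:9]1=[C:8](C)[C@@H:1](C(F)(F)F)[C:2]1=O>>C[C:9](/[C:8](C)=[CH:1]\C(F)(F)F)=[C:2]=O`

The two reactions shown share their class: either one, taken from left to right as drawn, is an electrocyclic ring opening of a cyclobutenone to a vinylketene.

One thing separates the two reactions: the chloro member carries a chlorine atom on C1, and the trifluoromethyl member carries a trifluoromethyl group on that carbon. In the trifluoromethyl member the group's own carbon is the atom bonded to C1; in the chloro member it is the chlorine itself. The left-hand side of each reaction is a cyclobutenone, a four-membered carbon ring holding a ketone and a ring double bond. The right-hand side is an open-chain vinylketene, with the ring gone. Both members change their bonds between the same labelled atoms. C2-C1 breaks. C9-C8 drops to a single bond. C8-C1 rises to a double bond. C2-C9 rises to a double bond, and C2 now stands between C9 and the oxygen with a double bond to each. The changed group sits directly on an atom whose bonds change. On the left-hand side, C1 is a ring carbon holding the group and a hydrogen, bonded to C2 and C8. On the right-hand side, C1 is the end carbon of the chain, with the group and the hydrogen on it and C8 as its one chain neighbour.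

The four numbers rest on the structures optimised at B3LYP-D3(BJ)/def2-SVP; a reaction energy is, for both members, the difference between the reactant and the product, each at its lowest located minimum, left-hand side subtracted from right-hand side; reaction energies are ranked with their signs, the more negative being the lower, and not ranked at 1.0 kcal/mol or less apart; what is compared throughout is the electronic reaction energy in the gas phase.

For the reaction energy at B3LYP-D3(BJ)/def2-SVP the calculation returns 4.1 kcal/mol for the chloro member and 6.3 kcal/mol for the trifluoromethyl member; the chloro member's reaction energy is the lower of the two, by 2.2 kcal/mol.

The chloro member has a reaction energy of 6.8 kcal/mol at ωB97M-V/def2-TZVP, the trifluoromethyl member one of 8.4 kcal/mol: a difference of 1.6 kcal/mol, and the chloro member lies lower.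

The difference, the trifluoromethyl member's reaction energy less the chloro member's, is what a formal exchange would cost or give: the trifluoromethyl member's reaction forwards together with the chloro member's backwards.

The chloro member's reaction energy shifts by +2.7 kcal/mol between B3LYP-D3(BJ)/def2-SVP and ωB97M-V/def2-TZVP; the trifluoromethyl member's shifts by +2.1 kcal/mol; the difference was +2.2 kcal/mol and becomes +1.6 kcal/mol: a change of 0.6 kcal/mol.

The count for this class covers 350 pairs built from 307 reactions: one reaction energy shifts by 2.2 kcal/mol and a pair's difference by 0.8 kcal/mol (median sizes); in eight pairs out of ten the difference changes by 1.4 kcal/mol at most; ranking is possible at B3LYP-D3(BJ)/def2-SVP for 259 pairs: at ωB97M-V/def2-TZVP the ranking comes out the same in 214, opposite in none, too close to call in 45; this pair was itself counted.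

In the case of one more pair from this class, the difference at B3LYP-D3(BJ)/def2-SVP serves as the estimate at ωB97M-V/def2-TZVP, to within 1.4 kcal/mol eight times out of ten; the ranking is kept in 214 of 259 ranked pairs; one reaction energy alone shifts by 2.2 kcal/mol in the median, at least double the 0.8 kcal/mol of a difference; the accuracy of either level is not what these counts test.

In this pair the difference changes by 0.6 kcal/mol, within the rule's 1.4 kcal/mol; the chloro member stays the lower member, at B3LYP-D3(BJ)/def2-SVP and at ωB97M-V/def2-TZVP.

How often such an estimate holds was counted on some computed cases of the class; for further cases it may hold less often.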